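Notes on a fork: one dipole, one carbonyl, two ways to add. Both paths start from the same pair: the dipole `N#CC[C:8]#[N+:2][S-:6]` and the ketone `COC[C:3](c1ncco1)=[O:9]`. In the dipole, a cyanomethyl group stands on C8, C8 is triple-bonded to N2, and N2 carries S6, with the plus charge drawn on N2 and the minus charge on S6. In the ketone, C3 carries a methoxymethyl group and an oxazole ring and is double-bonded to O9.

Whichever way the pair adds, the outline stays. The two ends of the dipole, C8 and S6, each take one new bond to the carbonyl. O9-C3 drops to a single bond, and each product has C8 and N2 joined by a double bond. Two bonds form on each path. Each product holds a new five-membered ring.

What differs is which end of the dipole goes to which carbonyl atom. The carbon to dipole sulfur path is drawn `N#CC[C:8]#[N+:2][S-:6].COC[C:3](c1ncco1)=[O:9]>>COC[C@:3]1(c2ncco2)[S:6][N:2]=[C:8](CC#N)[O:9]1`: here S6-C3 forms and C8-O9 forms, and the ring runs C3, S6, N2, C8, O9. The carbon to dipole carbon path: this way round is one of two ways in which these two partners could add; calculation alone does not settle which way such partners take in an experiment. It is drawn `N#CC[C:8]#[N+:2][S-:6].COC[C:3](c1ncco1)=[O:9]>>COC[C@:3]1(c2ncco2)[C:8](CC#N)=[N:2][S:6][O:9]1`: here C8-C3 forms and S6-O9 forms, and the ring runs C3, C8, N2, S6, O9.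

The bond orders are of Wiberg's kind, in the IAO basis and the charges are IAO charges, at B3LYP-D3(BJ)/def2-SVP. Open for now: how far has each new bond come at each transition state, how high is each barrier, and where do the two saddle points differ?

Take the carbon to dipole sulfur path and its two new bonds. C8-O9 has covered 28% of the way to its product bond order at the transition state of the carbon to dipole sulfur path, and S6-C3 has covered 34% of the way to its product bond order. Now the carbon to dipole carbon path, with its own pair of new bonds. C8-C3 has covered 46% of the way to its product bond order at the transition state of the carbon to dipole carbon path, and S6-O9 has covered 35% of the way to its product bond order.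

On to the energies. The setting, unless another is named: electronic energy, ωB97M-V/def2-TZVP//B3LYP-D3(BJ)/def2-SVP, the gas phase; a barrier is measured from the separated molecules. How high are the two barriers? Setting the paths side by side, from the carbon to dipole carbon path to the carbon to dipole sulfur path the barrier in electronic energy above the separated molecules at ωB97M-V/def2-TZVP//B3LYP-D3(BJ)/def2-SVP in the gas phase goes down by 9.3 kcal/mol, from 9.8 kcal/mol to 0.5 kcal/mol. The carbon to dipole sulfur path is favoured over the carbon to dipole carbon path, of the paths computed. For comparison with that pair of barriers, the barrier in electronic energy above the separated molecules at B3LYP-D3(BJ)/def2-SVP in the gas phase on the carbon to dipole carbon path, 5.1 kcal/mol, is higher than that on the carbon to dipole sulfur path, -2.8 kcal/mol. On the product side, the reaction energy in electronic energy between the separate, relaxed molecules of the two sides at ωB97M-V/def2-TZVP//B3LYP-D3(BJ)/def2-SVP in the gas phase on the carbon to dipole sulfur path, -45.9 kcal/mol, is lower than that on the carbon to dipole carbon path, -34.7 kcal/mol.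

Where do the two transition states differ? Take position along the path: the transition state of the carbon to dipole sulfur path is early, while the transition state of the carbon to dipole carbon path is central.

Next, the charges at the two saddle points, atom by atom. The carbonyl atoms on the carbon to dipole sulfur path show 0.28 e on C3 at the transition state of the carbon to dipole sulfur path and -0.44 e on O9. The same two atoms on the carbon to dipole carbon path show 0.22 e on C3 at the transition state of the carbon to dipole carbon path and -0.46 e on O9. Turning to the sulfur end of the dipole, the charge on S6 at the transition state of the carbon to dipole sulfur path, 0.03 e, is more negative than that at the transition state of the carbon to dipole carbon path, 0.28 e. At the carbon end of the dipole, the charge on C8 at the transition state of the carbon to dipole carbon path, 0.13 e, is more negative than that at the transition state of the carbon to dipole sulfur path, 0.26 e.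

Does the charge on C8 go along with the barrier here?

In this pair the lower barrier in electronic energy above the separated molecules at ωB97M-V/def2-TZVP//B3LYP-D3(BJ)/def2-SVP in the gas phase goes with the more positive charge on C8 at the transition state.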